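`C[c:5]1c(=O)o[cH:7][cH:1][cH:6]1.c1csc([C:9]#[CH:8])c1>>C[C@:5]12C(=O)O[C@H:7]([CH:1]=[CH:6]1)[CH:8]=[C:9]2c1cccs1`

`C[c:5]1c(=O)o[cH:7][cH:1][cH:6]1.FC(F)(F)[C:9]#[CH:8]>>C[C@@:5]12C(=O)O[C@@H:7]([CH:1]=[CH:6]1)[CH:8]=[C:9]2C(F)(F)F`

Read from left to right, both reactions drawn here are of one class: each is a Diels-Alder reaction of a 2-pyrone with an alkyne.

Both reactions start from the same pyrone, a six-membered ring with one ring oxygen and a carbonyl carbon beside that oxygen. The remaining ring carbons run C5, C6, C1, C7: C5 carries a methyl group and is bonded to the carbonyl carbon, and C7 carries a hydrogen and is bonded to the ring oxygen. These four carbons are the diene. The partner in each case is a terminal alkyne, with a hydrogen on C8 and a triple bond from C8 to C9.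

Two bonds form in both reactions, C5-C9 and C7-C8, and no bond breaks. C5-C6 drops to a single bond, C1-C7 drops to a single bond, C6-C1 rises to a double bond, and C9-C8 drops to a double bond.

The one group that is changed stands directly on C9, an atom that takes a new bond. The 2-thienyl member carries there a five-membered ring of four carbons and one sulfur, attached through a carbon beside the sulfur. The trifluoromethyl member carries a carbon bearing three fluorine atoms.

Each product is a bridged bicyclic lactone. A new carbon ring runs through C5, C6, C1, C7, C8 and C9, with its double bonds at C6-C1 and C9-C8, and the carbonyl carbon and ring oxygen span it as a bridge from C5 to C7. The methyl group stays on C5, which now has four carbon neighbours, and the changed group stays on C9, directly bonded to C5.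

Either member's barrier starts from the separated molecules; which barrier is the lower is said only for gaps over 1.0 kcal/mol; both kinds of energy rest on the geometries computed at B3LYP-D3(BJ)/def2-SVP, and the harmonic frequencies are computed there too; every barrier below is computed at B3LYP-D3(BJ)/def2-SVP in the gas phase; 298.15 K and 1 atm, ideal gas, are the conditions of the free energies; two freely moving molecules have become one body at the saddle point, which trades translation and rotation for vibration, and the free energy counts this trade where the electronic energy does not.

In electronic energy the barrier is 14.1 kcal/mol for the 2-thienyl member and 15.8 kcal/mol for the trifluoromethyl member: the 2-thienyl member has the lower barrier, by 1.7 kcal/mol.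

In free energy one finds a barrier of 27.8 kcal/mol for the 2-thienyl member and of 29.4 kcal/mol for the trifluoromethyl member: the two lie 1.6 kcal/mol apart, and the 2-thienyl member has the lower barrier.

The barriers move by +13.7 kcal/mol for the 2-thienyl member and by +13.6 kcal/mol for the trifluoromethyl member between electronic energy and free energy: the gap (the trifluoromethyl member's barrier less the 2-thienyl member's) goes from +1.7 kcal/mol to +1.6 kcal/mol and so moves by 0.1 kcal/mol.

Among 533 counted pairs that 315 reactions of the class form, the sizes of the moves have these medians: 13.3 kcal/mol for a barrier, 0.6 kcal/mol for a gap; for eight of ten gaps the move is 1.9 kcal/mol or less; the order that is called in electronic energy, in 344 pairs, stands in free energy in 265, is turned round in 4 and is too close to call in 75; this pair is among those counted.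

With a further pair of the class in view, what the gap is in electronic energy serves as the estimate in free energy, and eight of ten stay within 1.9 kcal/mol of that; against a gap's 0.6 kcal/mol, a barrier's own median move is 13.3 kcal/mol: twice as much or more; none of these numbers says how accurate the harmonic treatment is.

This pair's gap moves by 0.1 kcal/mol, within the allowance of 1.9 kcal/mol; and the order stands: the lower barrier is the 2-thienyl member's in electronic energy and in free energy.

How often such an estimate holds was counted on some computed cases of the class; for further cases it may hold less often.

Outside that comparison, on the same geometries, the more reliable ωB97M-V/def2-TZVP gives electronic barriers of 22.1 kcal/mol for the 2-thienyl member and 20.9 kcal/mol for the trifluoromethyl member. By those values the trifluoromethyl member has the lower barrier, the reverse of the order found above. In free energy, by the same corrections as above, they become 35.8 kcal/mol for the 2-thienyl member and 34.5 kcal/mol for the trifluoromethyl member, so there the trifluoromethyl member has the lower barrier, the reverse of the order found above.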